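What does it cost to carry out this one step: `[cH:9]1[n:6][cH:4][c:1]([cH:3][c:8]1Cc1cnc(cc1)-c1c(F)cccc1)[O:5][C:11]([CH:7]=[CH2:13])(C)C>>Fc1ccccc1-c1ncc(cc1)C[C:8]1[C@@H:3]([C:1]([CH:4]=[N:6][CH:9]=1)=[O:5])[CH2:13][CH:7]=[C:11](C)C`? The step is a Claisen shift of an allyl aryl ether.

Begin with the reactant. O5 bridges ring carbon C1 and C11. C11 carries two methyl groups and a vinyl group made of C7 and C13. The ring is a pyridine with its nitrogen at N6; going round from C1, one meets C4, N6, C9, C8 and C3. C8 bears a methylene group that links to a second pyridine ring, and that ring carries a fluorophenyl group. C3 bears a hydrogen and sits between C1 and C8.

Now compare the product. C13-C3 forms and C11-O5 breaks. C3 has kept its hydrogen and holds the chain through C13, giving it four single bonds. Around these two changes, the other bonds have to shift. O5-C1 becomes double. C7-C11 becomes double, and C13-C7 becomes a single bond. In the ring, C1-C3, C8-C3, C1-C4 and N6-C9 drop to single bonds, while C4-N6 and C9-C8 rise to double bonds.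

That leaves open questions about the saddle point. How long are the new bond and the old one there? How far has each changed, and what has happened to the bonds around them?

The computed saddle point shows lengths of 2.16 Å for C13-C3 and 2.16 Å for C11-O5 at the transition state. For scale, the calculation returns C11-O5 at 1.46 Å at the reactant end of the path and C13-C3 measuring 1.57 Å at the product end.

To put a figure on how far a bond has changed: GFN2-xTB supplied the bond orders, of Wiberg's kind. The two bonds in question stand at C13-C3 with a bond order of 0.34 in the transition state and C11-O5 with a bond order of 0.25.

What about the chain? It shows C7-C11 with a bond order of 1.41 and C13-C7 with a bond order of 1.48. At the oxygen, the saddle point has O5-C1 with a bond order of 1.46. The ring bonds that become double appear as C4-N6 with a bond order of 1.62 and C9-C8 with a bond order of 1.55. Two of those that become single appear as C1-C3 with a bond order of 1.20 and C8-C3 with a bond order of 1.24.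

On to the energy: numbers mean gas-phase electronic energy, measured from the path's first minimum, if nothing else is said. The energies and structures stem from OrbMol v2 (a neural network potential).

What, then, does the step cost? The calculation finds a barrier of 36.1 kcal/mol. The barrier comes from a single initial conformer.

And where does the step finish? The product comes with a reaction energy of 12.0 kcal/mol, between the two end minima. The potential was built to copy ωB97M-V with def2-TZVPD. A fit to DFT on related steps lowered the energy of the saddle point by three tenths of a kcal/mol.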